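I start with the drawing. The reaction as drawn is `N1([C@H](c2ccc(cc2)C)CC(c2cc3c(ccc[c:8]3[Cl:7])nc2C)=N1)C(C)=O.c1c(F)cc[c:3]([O-:2])c1>>c1cc(cc[c:3]1[O:2][c:8]1cccc2c1cc(c(C)n2)C1C[C@H](N(C(=O)C)N=1)c1ccc(cc1)C)F.[Cl-:7]`. C8 carries Cl7. C8 sits in the ring of the fused system that holds no nitrogen. Its ring neighbours are one ring junction carbon and one carbon that bears a hydrogen. On the other partner, O2 carries the negative charge and sits on C3. Fluorine stands para to C3 on that ring. What has to change? C8-O2 forms. C8-Cl7 breaks. Chloride leaves as the anion. As drawn, the step is an attack of an anionic nucleophile on an aromatic carbon that bears a halogen.

I commit to that bond list and turn to what a forecaster expected from the structures alone. The forecaster judged the ring only moderately activated. The forecaster thought the fused system would give real but limited help to incoming charge. The forecaster reasoned that the 4-fluorophenoxide would be a fairly weak nucleophile. The forecaster argued that the barrier would have to pay for disrupting the aromatic ring that holds C8. For the geometry, the forecaster reasoned that such a ring and such a nucleophile should give a fairly central to slightly late saddle point. C8-O2 should be well formed there but should remain clearly longer than in the product. C8-Cl7 should be clearly stretched, with chloride expected only to begin departing.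

Now I need numbers. I fix the two outer pictures: C8-Cl7 measuring 1.74 Å at the start of the path, and C8-O2 measuring 1.37 Å at the path's product end. Next I look at the saddle point. The geometry shows lengths of 1.82 Å for C8-O2 and 1.79 Å for C8-Cl7 at the transition state. On the forming bond: the forecast of 1.85 Å for C8-O2 came out 0.03 Å too long. The guess of 2.08 Å for C8-Cl7 was 0.29 Å too long.

How far has each bond changed? GFN2-xTB provided the Wiberg bond orders and the charges. I read a bond order of 0.45 for C8-O2 at the transition state against a bond order of 0.90 for C8-Cl7. I check C3-O2 as well and find a bond order of 1.21 for C3-O2.

Which partner gives electrons? The 4-fluorophenoxide has given up charge at the saddle point, and the substrate has taken up charge at the saddle point.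

That settles the geometry. Now I ask how high the step is. Structures and energies come from a neural network potential named OrbMol v2. Gas-phase free energy (1 atm, 298 K, low modes treated after Grimme) is meant, counted from the partners' complex, where nothing else is named. The climb comes out as a 15.1 kcal/mol barrier. The blind guess of 22.0 kcal/mol for the barrier ended up 6.9 kcal/mol too high. One question remains, the overall balance of the step, and for it I get a -21.7 kcal/mol reaction energy from one end of the path to the other, the products lying together as one complex. The path was traced from one initial conformer. The potential imitates ωB97M-V in def2-TZVPD. The energy of the saddle point was lowered by three tenths of a kcal/mol, a correction fitted to DFT on similar steps.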